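A: Start at the reactant end of the path, with the structures. The reaction as drawn is `FC(F)[C:1]#[N+:8][N-:6][C:4](C1CC1)=[O:5]>>FC(F)[c:1]1[o:5][c:4](C2CC2)[n:6][n:8]1`.

B: Walk me along the open chain on the left.

A: C1 carries the difluoromethyl group and is joined by a triple bond to N8, which bears a formal positive charge. N8 is bonded to N6, which bears a formal negative charge. N6 is bonded to C4, and C4 carries the cyclopropyl ring and a double bond to O5.

B: And on the right?

A: The same atoms, closed up. The product holds a five-membered ring with one oxygen and two nitrogens. Around that ring run C1, O5, C4, N6 and N8, and the formal charges are gone. The difluoromethyl group stays on C1 and the cyclopropyl ring on C4.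

B: Which bonds does the drawing change?

A: One bond forms, C1-O5, and it closes the ring. No bond breaks. C1-N8 is drawn triple on the left, N6-C4 single and C4-O5 double; on the right each is a ring bond.

B: Give the step its name.

A: As drawn, from left to right, this step is a ring closure of an N-acyl nitrile imine to a 1,3,4-oxadiazole.

B: Before we follow it, what do the energies and bond orders refer to here?

A: The setting, unless another is named: electronic energy, B3LYP-D3(BJ)/def2-SVP, the gas phase, with a barrier measured from the minimum at the reactant end of the path. The charges are IAO charges and the bond orders are of Wiberg's kind, in the IAO basis.

B: Then on to the path. Where does the transition state lie?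

A: The transition state is reached at 25% of the stretch of the path in which the bonds change. Look at C1-O5 there: 25% into the stretch of the path in which the bonds change, the electronic energy at B3LYP-D3(BJ)/def2-SVP in the gas phase stands at 7.6 kcal/mol above the minimum at the reactant end of the path; C1-O5 is 2.30 Å long (bond order 0.22).

B: How high is the barrier?

A: The calculation gives a barrier of 7.6 kcal/mol above the minimum at the reactant end of the path, in electronic energy at B3LYP-D3(BJ)/def2-SVP in the gas phase. Beside it stands a barrier of 5.3 kcal/mol above the minimum at the reactant end of the path, in electronic energy at ωB97M-V/def2-TZVP//B3LYP-D3(BJ)/def2-SVP in the gas phase.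

B: How far has C1-O5 come in its change at that transition state?

A: At the transition state the forming bond stands at 16% of its change in bond order; under 40% counts as early and over 60% as late, so it is early; the per cent of the stretch measures something else, the place on the way.

B: And where does C1-O5 reach half of its change?

A: C1-O5 reaches half of its change at 60% of the stretch of the path in which the bonds change. The path runs in one stage.

B: Where does C1-O5 stand toward the close of that stretch?

A: 96% into the stretch of the path in which the bonds change, the electronic energy at B3LYP-D3(BJ)/def2-SVP in the gas phase stands at 20.8 kcal/mol below the minimum at the reactant end of the path; C1-O5 is 1.47 Å long (bond order 0.99). From the point at 96% of that stretch the energy has 12.1 kcal/mol yet to fall to the minimum at the product end of the path. The step has a reaction energy that comes to -32.9 kcal/mol between the minima at the two ends of the path, in electronic energy at B3LYP-D3(BJ)/def2-SVP in the gas phase. B3LYP-D3(BJ)/def2-SVP puts this step's reaction energy too high: on the same geometries ωB97M-V/def2-TZVP gives -43.2 kcal/mol.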